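In `CNC[C:3](C)(N)[CH2:6][NH2:9]>>[NH2+:9]=[CH-:6].CNC[CH:3](C)N`, the bond to be made is C3-H6, and the bonds to be broken are C6-H6 and C3-C6. What changes in this step is this: a carbon-hydrogen bond forms, a carbon-carbon bond breaks, a carbon-hydrogen bond breaks and a carbon-nitrogen single bond becomes a double bond; the class of this step holds steps that start from one molecule, taken from two public data sets and computed anew, that share one pattern of such changes with it. In the steps of one class the same bonds change and the same ones share an atom; the members have at most 10 non-hydrogen atoms. The reactant `CNC[C:3](C)(N)[CH2:6][NH2:9]` is an open-chain triamine, neutral as drawn and without a ring. C3 bears no hydrogen: its four neighbours are a methyl group, a primary amino group, a methylene group linked to the nitrogen of a methylamino group, and C6. C6 is a methylene carbon that carries H6, a second hydrogen and N9, the nitrogen of a primary amino group. H6 thus passes between two carbon atoms that are directly bonded to each other in the reactant. C3-C6 is the sole connection between the unit of C6 and N9 and the rest of the skeleton, and its loss splits the molecule in two. At the saddle point, three of the four named atoms form a ring, and the remaining labelled atom lies outside it. In `CNC[CH:3](C)N`, the new C3-H6 bond stands in the place of C3-C6. In `[CH-:6]=[NH2+:9]`, C6 bears one hydrogen and a formal negative charge, N9 bears two hydrogens and a formal positive charge, and C6-N9 is drawn as a double bond. Barriers from the minimum at the reactant end of the path, in electronic energy, in the gas phase, on geometries optimised at B3LYP-D3(BJ)/def2-SVP. From M06-2X/def2-TZVP to ωB97M-V/def2-TZVP this step's barrier goes from 82.6 kcal/mol to 82.5 kcal/mol: by -0.1 kcal/mol. Eight of ten of the 94 steps of its class computed alike show a move between -1.1 kcal/mol and +1.1 kcal/mol, with a median of -0.3 kcal/mol: this step lies inside that span. The class's median move is small, -0.3 kcal/mol, so it is the allowance that counts; the barrier at ωB97M-V/def2-TZVP of a next step computed alike is estimated by its barrier at M06-2X/def2-TZVP with the class's median added, give or take 1.4 kcal/mol: in the class itself that held for eight of ten or more of the steps. With nothing added this step's barriers at M06-2X/def2-TZVP and at ωB97M-V/def2-TZVP lie 0.1 kcal/mol apart; once the median is added the distance is 0.2 kcal/mol (the sum: 82.3 kcal/mol): within the allowance; here the barrier at M06-2X/def2-TZVP taken as it is lies nearer than the sum. The 94 steps counted include this step.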